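In this case the forecaster could see the structures of the two molecules, the bonds that change and the question asked; it could see no number of the calculation, neither an energy nor a distance. What lay before it was the step `CC/[CH:3]=[N+:4](/C)[CH2-:7].C/[CH:5]=[CH:2]\CC#N>>CC[C@H:3]1[N:4](C)[CH2:7][C@@H:2](CC#N)[C@H:5]1C`. As drawn, from left to right, this step is a 1,3-dipolar cycloaddition of an azomethine ylide to an alkene. Partner A is `[CH2-:7]/[N+:4](C)=[CH:3]\CC`, which bears C3, N4 and C7, and partner B is `C/[CH:5]=[CH:2]\CC#N`, which bears C2 and C5.

Read off the drawing, C3 carries an ethyl group, N4 a methyl group, and C7 is an unsubstituted methylene end. On the other molecule C5 carries a methyl group, and C2 carries a methylene group that leads on to the cyano group. Two bonds form, C3-C5 and C7-C2, and they close a ring of five atoms: C3, N4, C7, C2 and C5. C3-N4 and C5-C2 are drawn double on the left, and each drops to a single bond.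

From this the forecaster argued toward a barrier. It reasoned that neither alkene carbon bore an activating group, and that the barrier should be raised by that lack of activation. It reasoned that the ethyl group would stabilise the ylide electronically, and that this too should add to the barrier. The forecaster reasoned that C7 was the more carbanionic and less substituted end, while the two alkene termini should be electronically nearly equivalent. The forecaster concluded that C7-C2 should be the shorter forming bond at the transition state, and that C3-C5 should be somewhat longer. The forecaster assumed that the strongly exothermic ring formation would place the transition state early.

Only the exo approach is treated in what follows. The computed saddle point on this path has a single imaginary frequency of 274i cm-1. The path has a single stage. The motion across the saddle involves both new bonds. Of the stretching of the two forming bonds in the imaginary mode, C3-C5 makes up 47%.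

At the ethyl-bearing end the optimised structure has C3-C5 measuring 2.49 Å at the transition state. The forecast of 2.35 Å for C3-C5 came out 0.14 Å too short, which counts as a hit. At the methylene end the calculation has C7-C2 measuring 2.51 Å. The forecast of 2.20 Å for C7-C2 came out 0.31 Å too short. For scale, the path finishes with C3-C5 measuring 1.56 Å at the product end of the path and C7-C2 measuring 1.56 Å.

Distance alone leaves open how much bonding is present. By bond order is meant the Wiberg bond order in the IAO basis, by charge the IAO charge, at B3LYP-D3(BJ)/def2-SVP. The two forming bonds appear with C3-C5 with a bond order of 0.25 at the transition state and C7-C2 with a bond order of 0.25. Among the bonds of the two starting molecules, the saddle point carries C3-N4 with a bond order of 1.31, C7-N4 with a bond order of 1.32 and C5-C2 with a bond order of 1.63. The two forming bonds have made 23% of their change in bond order on average. C3-C5 and C7-C2 are about equally far along at the transition state. The blind forecast that the transition state would be early holds: the transition state is early.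

Charge has also moved between the molecules in this structure: partner A has given up 0.16 e of charge at the transition state, and partner B has taken up 0.16 e of charge at the transition state.

What remains is the energy of the step. What follows is enthalpy at ωB97M-V/def2-TZVP on geometries from B3LYP-D3(BJ)/def2-SVP in the gas phase, with each barrier counted from the separated molecules, wherever nothing else is named. Each molecule pays to reach the geometry of the saddle point, and the electronic distortion energy of partner B at B3LYP-D3(BJ)/def2-SVP in the gas phase, 6.6 kcal/mol, is smaller than that of partner A, 8.1 kcal/mol. Against this stands an electronic interaction energy of -18.3 kcal/mol between the two distorted partners at the transition state at B3LYP-D3(BJ)/def2-SVP in the gas phase. For the whole step the calculation has a -67.3 kcal/mol reaction energy between the separate, relaxed molecules of the two sides, in enthalpy at ωB97M-V/def2-TZVP//B3LYP-D3(BJ)/def2-SVP in the gas phase. Finally the path shows a barrier of 2.1 kcal/mol above the separated molecules, in enthalpy at ωB97M-V/def2-TZVP//B3LYP-D3(BJ)/def2-SVP in the gas phase. The blind forecast of 18.5 kcal/mol for the barrier in enthalpy above the separated molecules at ωB97M-V/def2-TZVP//B3LYP-D3(BJ)/def2-SVP in the gas phase came out 16.4 kcal/mol too high.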